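`N#Cc1ccc([C:7]2=[CH:1][CH2:9][C:4](=O)[O:2][CH2:6]2)cc1>>N#Cc1ccc([C:7]([CH:1]=[CH2:9])=[CH2:6])cc1.O=[C:4]=[O:2]`

`O=[C:4]1[CH2:9][CH:1]=[C:7](C(F)(F)F)[CH2:6][O:2]1>>O=[C:4]=[O:2].FC(F)(F)[C:7]([CH:1]=[CH2:9])=[CH2:6]`

The two reactions shown share their class: either one, taken from left to right as drawn, is a retro-hetero-Diels-Alder loss of carbon dioxide from a 3,6-dihydro-2-pyranone to a diene.

One group is all that separates the two: the 4-cyanophenyl member has a 4-cyanophenyl group where the trifluoromethyl member has a trifluoromethyl group. On the left-hand side of each reaction stands a single molecule, a six-membered ring of five carbons and one oxygen, with a carbonyl group and one carbon-carbon double bond in the ring. On the right-hand side of each stand two molecules: carbon dioxide and an open-chain diene that carries the group. The bond changes are the same in both members. C9-C4 breaks and C6-O2 breaks. No atoms that are apart on the left are joined on the right. C9-C1 rises to a double bond, C7-C6 rises to a double bond, and O2-C4 rises to a double bond, while C1-C7 drops to a single bond. C4, O2 and the carbonyl oxygen make up the carbon dioxide; C9, C1, C7 and C6, in that order, make up the diene chain. The changed group sits directly on C7, on both sides of each reaction, and C7 is itself an atom whose bonds change. On the left C7 is the ring carbon between C1 and C6; on the right it is an inner carbon of the diene, joined to the same two. In the 4-cyanophenyl member a benzene ring carbon is bonded to C7, and the cyano group stands across that ring, opposite the point of attachment. In the trifluoromethyl member the carbon bonded to C7 bears the three fluorines.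

Right-hand side less left-hand side, taken between the separate, relaxed molecules of the two sides: that is either member's reaction energy; two reaction energies within 1.0 kcal/mol of each other are too close to call; otherwise the more negative one is named as the lower; reactants and products keep their gas-phase structures, and the solvent model is applied to these in a single-point calculation; only the medium changes; the reaction energies stay electronic and at B3LYP-D3(BJ)/def2-SVP.

In the gas phase the reaction energy of the 4-cyanophenyl member is 2.8 kcal/mol and that of the trifluoromethyl member 2.7 kcal/mol: a difference of 0.1 kcal/mol, too close to call.

For the reaction energy in a conductor-like polarizable continuum model of acetonitrile the calculation returns 7.5 kcal/mol for the 4-cyanophenyl member and 6.2 kcal/mol for the trifluoromethyl member: the trifluoromethyl member is lower in reaction energy by 1.3 kcal/mol.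

Subtracting the 4-cyanophenyl member's reaction energy from the trifluoromethyl member's gives the energy of a formal exchange: the trifluoromethyl member's reaction forwards, the 4-cyanophenyl member's backwards.

The 4-cyanophenyl member's reaction energy shifts by +4.7 kcal/mol between the gas phase and the conductor-like model of acetonitrile; the trifluoromethyl member's shifts by +3.5 kcal/mol; the difference was -0.1 kcal/mol and becomes -1.3 kcal/mol: a change of 1.2 kcal/mol.

The count for this class covers 300 pairs built from 247 reactions: the median sizes are 3.2 kcal/mol for the shift of a reaction energy and 0.5 kcal/mol for the change of a difference; in eight pairs out of ten the change stays at 1.0 kcal/mol or less; ranking is possible in the gas phase for 215 pairs: in the conductor-like model of acetonitrile the ranking comes out the same in 198, opposite in 1, too close to call in 16; this pair was itself counted.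

For one more pair from the class, take the difference in the conductor-like model of acetonitrile to be its value in the gas phase: within 1.0 kcal/mol of that value eight times out of ten; the ranking is kept in 198 of 215 ranked pairs; single reaction energies are shifted at least twice as much, 3.2 kcal/mol against 0.5 kcal/mol in the median; the counts compare one setting with the other and give no verdict on the continuum model.

The rule, applied to this pair, misses by 1.2 kcal/mol, outside the 1.0 kcal/mol allowed; no ranking can be given in the gas phase; in the conductor-like model of acetonitrile the trifluoromethyl member is the lower.

How often such an estimate holds was counted on some computed cases of the class; for further cases it may hold less often.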